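Which groups sit on the atoms that react in `C[CH2:4][C:2][N:7](C)C>>C/[CH:4]=[CH:2]\[N:7](C)C`? The left-hand structure has three heavy atoms at its core: C4, C2 and N7. N7 bears two methyl groups. C4 bears one methyl group and two hydrogens, and H4 is one of these. C2 stands between C4 and N7 and bears nothing else: it has two neighbours and no hydrogen. Neither structure carries a formal charge, and neither holds a ring.

As drawn, from left to right, this step is a 1,2-shift of hydrogen in a singlet carbene.

Which hydrogen shifts, and between which atoms? The labels settle it. H4 stands on C4 on the left and on C2 on the right, and these two carbons are directly bonded on both sides of the arrow. The H4-C4 bond breaks and the H4-C2 bond forms, so one bond to hydrogen is lost and one is new.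

What happens between the two carbons? C4-C2 is drawn single on the left and double on the right: it rises to a double bond.

Which atoms keep their attachments? The methyl group on C4, the second hydrogen on C4 and the two methyl groups on N7 all stay where they are drawn, and N7 remains attached to C2.

What is new in the product? In `C/[CH:4]=[CH:2]\[N:7](C)C` there is a hydrogen on C2 and a carbon-carbon double bond. C2 now bears the former H4 and N7, and C4 bears its methyl group and one hydrogen.

Counted from the reactant at its lowest located minimum: electronic energies, gas phase, geometries from B3LYP-D3(BJ)/def2-SVP throughout.

At B3LYP-D3(BJ)/def2-SVP this step's barrier is 29.9 kcal/mol, at B3LYP-D3(BJ)/def2-TZVP 32.0 kcal/mol: a move by +2.1 kcal/mol.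

The 117 steps of its class computed alike show +1.0 kcal/mol in the median for that change, eight of ten between +0.3 kcal/mol and +1.8 kcal/mol: this step lies over the upper end of that span.

For a next step of this class computed alike: add the class's median to the barrier at B3LYP-D3(BJ)/def2-SVP and allow for 0.8 kcal/mol: in eight of ten or more of these steps the sum lay that near the barrier at B3LYP-D3(BJ)/def2-TZVP.

This step's own sum, 30.9 kcal/mol, misses its barrier at B3LYP-D3(BJ)/def2-TZVP by 1.1 kcal/mol: more than the allowance; taken as it is, the barrier at B3LYP-D3(BJ)/def2-SVP misses that at B3LYP-D3(BJ)/def2-TZVP by 2.1 kcal/mol; this step is one of the 117 steps counted.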